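`CC[C@@H]1[C@@H](C)[C@:5]2(C)[N:1]=[CH:6][C@H:2]1[N:8]=[N:9]2>>CC[C@@H]1[C@@H](C)[C:5](C)=[N:1][CH:6]=[CH:2]1.[N:8]#[N:9]`

`C[C@H]1[C@H](C=O)[C@@H:2]2[CH:6]=[N:1][C@@:5]1(C)[N:9]=[N:8]2>>C[C@H]1[C@H](C=O)[CH:2]=[CH:6][N:1]=[C:5]1C.[N:8]#[N:9]`

Taken from left to right as drawn, each of the two reactions is a retro-Diels-Alder loss of dinitrogen from the bridged adduct of an azine and an alkene or allene.

Both reactions start from the same bridged skeleton. In the ethyl member and the formyl member alike, the left-hand side is one bicyclic molecule with bridgeheads C5 and C2, joined by three bridges: N1 and C6, N9 and N8, and two unlabelled ring carbons. The right-hand side holds two molecules: a six-membered ring containing C5, N1, C6 and C2, and dinitrogen, made of N8 and N9. The bonds C5-N9 and N8-C2 are gone. C5-N1 rises to a double bond, and so does C2-C6, while C6-N1 drops to a single bond. N9-N8 rises to a triple bond. The one group that is changed stands on an unlabelled ring carbon bonded to C2: it is an ethyl group in the ethyl member and a formyl group in the formyl member. On the left-hand side, that carbon belongs to the bridge of two unlabelled carbons. On the right-hand side, it belongs to the six-membered ring. On both sides, the group sits next to C2, one of the atoms whose bonds change.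

The four numbers rest on the structures optimised in the gas phase; both reaction energies are defined alike: the difference between the separate, relaxed molecules of the two sides, with the left-hand side subtracted; the reaction energies compared are electronic ones, from the single level B3LYP-D3(BJ)/def2-SVP; a difference of 1.0 kcal/mol or less is too close to call; above that, the lower reaction energy is the more negative or less positive one.

Taken in the gas phase, the reaction energy is -31.4 kcal/mol in the ethyl member's case and -33.2 kcal/mol in the formyl member's: a difference of 1.8 kcal/mol, and the formyl member lies lower.

The reaction energies in a conductor-like polarizable continuum model of acetonitrile are -28.9 kcal/mol (the ethyl member) and -30.6 kcal/mol (the formyl member); the two differ by 1.7 kcal/mol, with the formyl member the lower.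

The formyl member's reaction energy less the ethyl member's equals the energy of an exchange on paper, in which the formyl member's reaction runs forwards and the ethyl member's backwards.

Between the gas phase and the conductor-like model of acetonitrile the shifts in reaction energy are +2.5 kcal/mol for the ethyl member, +2.6 kcal/mol for the formyl member: the difference goes from -1.8 kcal/mol to -1.7 kcal/mol, a change of 0.1 kcal/mol.

For this class the count runs over 416 pairs, which draw on 385 reactions: the median sizes are 2.4 kcal/mol for the shift of a reaction energy and 0.3 kcal/mol for the change of a difference; in eight pairs out of ten the change stays at 0.7 kcal/mol or less; a lower member is named in the gas phase in 191 pairs; in the conductor-like model of acetonitrile that member stays lower in 157, gives way in none, and the call is too close in 34; the pairs counted for the class include this pair.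

In the case of one more pair from this class, take the difference in the conductor-like model of acetonitrile to be its value in the gas phase: within 0.7 kcal/mol of that value eight times out of ten; the lower member stays the lower in 157 of 191 pairs that can be ranked; single reaction energies are shifted at least twice as much, 2.4 kcal/mol against 0.3 kcal/mol in the median; the accuracy of the continuum model is not what these counts test.

Held against that rule, this pair's difference changes by 0.1 kcal/mol, within the rule's 0.7 kcal/mol; in the gas phase as in the conductor-like model of acetonitrile, the lower reaction energy belongs to the formyl member.

How often such an estimate holds was counted on some computed cases of the class; for further cases it may hold less often.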